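`CC(C)(C)[C:5]#[N+:2][CH2-:4].CS[C:3]#[CH:1]>>CS[C:3]1=[CH:1][CH2:4][N:2]=[C:5]1C(C)(C)C`

`CC(C)(C)[C:5]#[N+:2][CH2-:4].Cl[C:3]#[CH:1]>>CC(C)(C)[C:5]1=[N:2][CH2:4][CH:1]=[C:3]1Cl`

The pair shown is made of two reactions of a single class: each time, from left to right as drawn, a 1,3-dipolar cycloaddition of a nitrile ylide to an alkyne.

Both members have the same nitrile ylide on the left-hand side: a tert-butyl group on C5, a triple bond from C5 to N2, and a methylene end at C4 that carries the formal negative charge beside the formally positive N2. Its partner on that side is an alkyne with C3 triple-bonded to C1 and a hydrogen on C1. In the methylthio member, C3 of this alkyne bears a methylthio group; in the chloro member, it bears a chlorine atom. The right-hand side of each member is one neutral five-membered ring. Its atoms run C3, C1, C4, N2, C5 and back to C3. The right-hand side has two bonds that the left-hand side lacks, C5-C3 and C4-C1, and no link between labelled atoms is gone. C3-C1, triple on the left, is drawn double on the right, as is the carbon-nitrogen triple bond of the ylide. The one group changed from member to member stands directly on C3, an atom whose bonds change, on both sides: on an alkyne carbon at the left, and at the right on the ring carbon joined to C5 and C1. The methylthio group is attached to C3 through sulfur, which places its methyl group one atom further off.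

What is compared throughout is the electronic reaction energy in the gas phase; the same structures, those optimised at B3LYP-D3(BJ)/def2-SVP, are used at both levels; a reaction energy is, for both members, the difference between the separate, relaxed molecules of the two sides, left-hand side subtracted from right-hand side; lower means more negative or less positive, and a lower member is named only where the two differ by more than 1.0 kcal/mol.

At B3LYP-D3(BJ)/def2-SVP, -95.3 kcal/mol is computed as the reaction energy of the methylthio member, -100.4 kcal/mol as that of the chloro member; the two differ by 5.1 kcal/mol, with the chloro member the lower.

At ωB97M-V/def2-TZVP the methylthio member shows a reaction energy of -97.2 kcal/mol, the chloro member one of -102.9 kcal/mol, so that the chloro member lies 5.7 kcal/mol lower.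

The chloro member's reaction energy less the methylthio member's equals the energy of an exchange on paper, in which the chloro member's reaction runs forwards and the methylthio member's backwards.

As the level changes, the methylthio member's reaction energy shifts by -1.9 kcal/mol, the chloro member's by -2.5 kcal/mol; that takes the difference from -5.1 kcal/mol to -5.7 kcal/mol: a change of 0.6 kcal/mol.

In this class, where 330 pairs of 305 reactions are counted, one reaction energy shifts by 2.9 kcal/mol and a pair's difference by 0.4 kcal/mol (median sizes); in eight pairs out of ten the difference changes by 0.7 kcal/mol at most; 193 pairs can be ranked at B3LYP-D3(BJ)/def2-SVP, and at ωB97M-V/def2-TZVP the ranking is unchanged in 174, reversed in none and lost, as too close, in 19; this pair is one of the pairs counted for the class.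

For one more pair from the class, take the difference at ωB97M-V/def2-TZVP to be its value at B3LYP-D3(BJ)/def2-SVP: within 0.7 kcal/mol of that value eight times out of ten; of the 193 ranked pairs the ranking survives in 174; single reaction energies are shifted at least twice as much, 2.9 kcal/mol against 0.4 kcal/mol in the median; the counts compare one setting with the other and give no verdict on either level.

Carried over unchanged, this pair's difference would be off by 0.6 kcal/mol, within the 0.7 kcal/mol allowed; and the chloro member keeps the lower reaction energy from B3LYP-D3(BJ)/def2-SVP to ωB97M-V/def2-TZVP.

How often such an estimate holds was counted on some computed cases of the class; for further cases it may hold less often.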